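I look first at what sits on the reacting atoms in `C[C:1](C[CH:2]=[C:7](C)C)=[C:8]=N>>[H]/N=[C:8]1\[C:1]2(C)C[CH:2]2[C:7]1(C)C`. C1 carries a methyl group and a methylene, and it is doubly bonded to C8. C8 is the middle carbon of the cumulated unit, with double bonds to C1 and to the nitrogen. The methylene links C1 to C2. C2 has one hydrogen and a double bond to C7. C7 bears two methyl groups. So the tether between the cumulated unit and the alkene is a single carbon.

Now the right side of the arrow. The reactant has no ring, and the product has two. C8, C1, C2 and C7 make a four-membered ring. C1, the methylene and C2 make a three-membered ring, fused onto it along C1-C2. C8 keeps its double bond to the nitrogen, now outside the ring. C1 has three neighbours on the left and four on the right. C7 gains a neighbour as well. So two bonds form: C1-C2 and C7-C8. C1-C8 drops to a single bond. C7-C2 drops to a single bond.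

What should move first? I set down the forecaster's reasoning before any number. The forecaster reasoned that C8 would be the electrophilic centre of the cumulated unit. It reasoned that C7 could reach C8 without twisting the short tether. The forecaster expected C7-C8 to advance first. The forecaster thought that C1-C2 would lag, because closing a three-membered ring would pull the methylene out of place. It expected positive character to develop at C2. It expected negative character at C1 to spread onto the nitrogen. The forecaster pictured one transition state carried by C7-C8 formation. It expected C1-C2 to close beyond that point, in a shallow region of separated charges. The forecaster concluded that the path would run in two stages. The forecaster argued that the two small rings and the electronic reorganization of the cumulene would make the barrier demanding. It thought that the tether would work against this. The forecaster judged that the transition state would be central, because part of the ring cost would be paid by then.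

Now I turn to the calculation, and I fix the terms. Barriers are counted from the minimum at the reactant end of the path; unless something else is named they are given in electronic energy, in the gas phase, at B3LYP-D3(BJ)/def2-SVP. Bond orders are Wiberg bond orders in the IAO basis.

I watch two contacts from here on. Where do they stand at the first point I take? 1% into the stretch of the path in which the bonds change, the electronic energy at B3LYP-D3(BJ)/def2-SVP in the gas phase stands at 19.1 kcal/mol above the minimum at the reactant end of the path; C1-C2 is 2.29 Å long (bond order 0.03), C7-C8 is 2.37 Å long (0.08).

Next I go to the top of the climb. How high is it? The calculation gives a 37.0 kcal/mol barrier in electronic energy above the minimum at the reactant end of the path at B3LYP-D3(BJ)/def2-SVP in the gas phase. Beside it stands a 39.9 kcal/mol barrier in electronic energy above the minimum at the reactant end of the path at ωB97M-V/def2-TZVP//B3LYP-D3(BJ)/def2-SVP in the gas phase. The blind forecast of 34.0 kcal/mol for the barrier in electronic energy above the minimum at the reactant end of the path at B3LYP-D3(BJ)/def2-SVP in the gas phase lies 3.0 kcal/mol under the calculated value.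

Where on the stretch does that saddle point sit? The transition state lies at 32% of the stretch of the path in which the bonds change. At the transition state, C1-C2 is less advanced than C7-C8. As for its place, the blind forecast that the transition state would be central holds: judged by how far the bond changes have come, the transition state is central.

Now the order of the two new bonds. I take each in turn. C7-C8 reaches half of its change at 29% of the stretch of the path in which the bonds change. C1-C2 reaches half of its change at 45% of that stretch. The sequence: the blind forecast that C7-C8 would change before C1-C2 along the path holds: along the path C7-C8 changes before C1-C2.

And the shape of the path? The forecast that the path would run in two stages does not hold: along the path the bonds change in one stage.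

What do the two contacts look like past the saddle point? 49% into the stretch of the path in which the bonds change, the electronic energy at B3LYP-D3(BJ)/def2-SVP in the gas phase stands at 31.8 kcal/mol above the minimum at the reactant end of the path; C1-C2 is 2.08 Å long (bond order 0.51), C7-C8 is 1.61 Å long (0.83). At 49% of that stretch the path is not yet at its end: the energy there lies 30.6 kcal/mol above the minimum at the product end of the path. I record a reaction energy in electronic energy between the minima at the two ends of the path at B3LYP-D3(BJ)/def2-SVP in the gas phase that comes to 1.2 kcal/mol. On the same geometries ωB97M-V/def2-TZVP gives this step a reaction energy of -2.7 kcal/mol. Whether the step is uphill or downhill therefore depends on the level.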